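I start with what is drawn. The dimethoxymethyl member is `COC(C[CH2:6][C:4](=O)[N:8]=[N+:7]=[N-:5])OC` and the dimethylcarbamoyl member is `CN(C)C(=O)C[CH2:6][C:4](=O)[N:8]=[N+:7]=[N-:5]`. In both, the carbonyl carbon C4 carries the methylene C6 and the azide chain N8, N7, N5. I write out the step for the dimethoxymethyl member: `COC(C[CH2:6][C:4](=O)[N:8]=[N+:7]=[N-:5])OC>>COC(C[CH2:6][N:8]=[C:4]=O)OC.[N:7]#[N:5]`. C6-N8 forms. C6-C4 breaks. N8-N7 breaks. C4-N8 rises to a double bond, and N7-N5 rises to a triple bond. So C6 moves from C4 to N8, and N7 and N5 leave as dinitrogen. The same bonds change in the dimethylcarbamoyl member.

Now the one change. The two chains differ only in the group at the far end. That group sits on no reacting atom. It sits next to none either. A second methylene stands between it and C6, so the change lies two bonds from C6.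

What would one expect from this alone? The forecaster reasoned that the methylene would keep each group out of conjugation with C6. The forecaster assumed that only an inductive pull through two saturated bonds would reach C6. It thought that the amide carbonyl would pull somewhat harder than the two oxygens of the dimethoxymethyl group. The forecaster argued that the nitrogen lone pair would soften that pull. It reasoned that the pull would fade along the chain. The forecaster concluded that the two barriers would be essentially identical. The forecaster guessed one figure for the gap.

Unless something else is named, an energy here is an electronic energy at ωB97M-V/def2-TZVP on geometries from B3LYP-D3(BJ)/def2-SVP in the gas phase, and a barrier is counted from the reactant at its lowest located minimum. Between the two barriers, the blind forecast that the two barriers would come out about the same does not hold: the barrier in electronic energy above the reactant at its lowest located minimum at ωB97M-V/def2-TZVP//B3LYP-D3(BJ)/def2-SVP in the gas phase for the dimethoxymethyl member, 27.5 kcal/mol, is lower than that for the dimethylcarbamoyl member, 30.2 kcal/mol. The blind forecast of 0.5 kcal/mol for the gap between the two barriers in electronic energy above the reactant at its lowest located minimum at ωB97M-V/def2-TZVP//B3LYP-D3(BJ)/def2-SVP in the gas phase came out 2.2 kcal/mol too small. I fix the effect of the change now: the barrier in electronic energy above the reactant at its lowest located minimum at ωB97M-V/def2-TZVP//B3LYP-D3(BJ)/def2-SVP in the gas phase of the dimethoxymethyl member lies 2.7 kcal/mol below that of the dimethylcarbamoyl member.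

Next I go inside each transition state. The bond orders are of Wiberg's kind, in the IAO basis and the charges are IAO charges, at B3LYP-D3(BJ)/def2-SVP. The transition state is early in both members. The two members are about the same in the mean share of their change in bond order that the three forming and breaking bonds have made, the charge on C6, the charge on C4, the charge on N8, the charge on N7 and the synchronicity, all at the transition state.

I still want the bonds one at a time. C6 is the reacting atom on the side of the varied group. I ask about its two bonds and hold each against N8-N7. I take the new bond, C6-N8. At the transition state of the dimethoxymethyl member, C6-N8 is less advanced than N8-N7. I set the other chain beside it: at the transition state of the dimethylcarbamoyl member, N8-N7 is further along than C6-N8. Then I take the old bond, C6-C4. At the transition state of the dimethoxymethyl member, N8-N7 is further along than C6-C4, and at the transition state of the dimethylcarbamoyl member, C6-C4 is less advanced than N8-N7.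

Now the far end of the step. Each chain finishes as an isocyanate beside dinitrogen. The reaction energy in electronic energy between the separate, relaxed molecules of the two sides at ωB97M-V/def2-TZVP//B3LYP-D3(BJ)/def2-SVP in the gas phase for the dimethylcarbamoyl member, -51.5 kcal/mol, and that for the dimethoxymethyl member, -51.9 kcal/mol, are about the same. Last I return to the barriers once more: the barrier in electronic energy above the reactant at its lowest located minimum at B3LYP-D3(BJ)/def2-SVP in the gas phase for the dimethoxymethyl member, 36.0 kcal/mol, is lower than that for the dimethylcarbamoyl member, 38.7 kcal/mol.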